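`C[c:3]1[n:10][n:2][cH:11][n:4][n:1]1.COB(OC)/[CH:8]=[CH:5]/C`

C3 of the six-membered ring carries a methyl group and C11 a hydrogen, and each of these carbons stands between two ring nitrogens. In the alkene, C8 bears boron with its two methoxy groups, and C5 bears a methyl group. What happens when the two molecules meet? The step as drawn is `C[c:3]1[n:10][n:2][cH:11][n:4][n:1]1.COB(OC)/[CH:8]=[CH:5]/C>>COB(OC)[C@@H:8]1[C@H:11]2[N:2]=[N:10][C@:3](C)([N:1]=[N:4]2)[C@H:5]1C`. The step drawn here, read from left to right, is a Diels-Alder reaction of an azine with an alkene. The new bonds are C3-C5 and C11-C8, so the two methyl-bearing carbons end up bonded to each other. N1-N4 and N10-N2 gain double-bond character, while C5-C8 and the ring's C-N bonds become single bonds.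

How high should the barrier be? The forecaster reasoned that the ring would be a strong acceptor, so that the barrier would depend on how well the alkene donates. It reasoned that the alkoxy groups should feed electron density into boron and soften its pull. The alkene would then behave roughly like an unactivated olefin. The methyl group on C5 should add a little donor ability, and it should also bring contact with the methyl group on C3. The methyl group on C3 should slightly weaken the ring as an acceptor. The result would be a barrier typical of such a ring meeting a plain alkene.

And the energy of the whole step? The forecaster argued that trading two pi bonds for two sigma bonds should pay, and that the loss of the intact ring and the cost of the new bicycle should cut into that gain. That would leave the adduct clearly but not dramatically downhill.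

What does the saddle point cost? Unless something else is named, an energy here is an electronic energy at ωB97M-V/def2-TZVP on geometries from B3LYP-D3(BJ)/def2-SVP in the gas phase, and a barrier is counted from the separated molecules. The calculation gives the saddle point a barrier of 12.9 kcal/mol in electronic energy above the separated molecules at ωB97M-V/def2-TZVP//B3LYP-D3(BJ)/def2-SVP in the gas phase. The blind forecast of 20.0 kcal/mol for the barrier in electronic energy above the separated molecules at ωB97M-V/def2-TZVP//B3LYP-D3(BJ)/def2-SVP in the gas phase lies 7.1 kcal/mol over the calculated value.

What becomes of that number as the kind of energy changes? The first correction leads to a barrier of 14.8 kcal/mol in electronic energy with zero-point energy above the separated molecules at ωB97M-V/def2-TZVP//B3LYP-D3(BJ)/def2-SVP in the gas phase. Next comes a barrier of 13.9 kcal/mol in enthalpy above the separated molecules at ωB97M-V/def2-TZVP//B3LYP-D3(BJ)/def2-SVP in the gas phase. The step to free energy brings a barrier of 29.5 kcal/mol in free energy (harmonic, 1 atm) above the separated molecules at ωB97M-V/def2-TZVP//B3LYP-D3(BJ)/def2-SVP in the gas phase. The treatment of low modes after Grimme gives each vibration an entropy between that of a harmonic oscillator and that of a free rotor, closer to the rotor the softer the vibration, while zero-point energy and enthalpy stay harmonic. That treatment yields a barrier of 29.9 kcal/mol in free energy (low modes after Grimme, 1 atm) above the separated molecules at ωB97M-V/def2-TZVP//B3LYP-D3(BJ)/def2-SVP in the gas phase. A change of standard state brings a barrier of 27.6 kcal/mol in free energy (harmonic, 1 M) above the separated molecules at ωB97M-V/def2-TZVP//B3LYP-D3(BJ)/def2-SVP in the gas phase. With the low modes treated as just described, the same state brings a barrier of 28.0 kcal/mol in free energy (low modes after Grimme, 1 M) above the separated molecules at ωB97M-V/def2-TZVP//B3LYP-D3(BJ)/def2-SVP in the gas phase.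

What does the level of theory do to the bare barrier? The barrier in electronic energy above the separated molecules in the gas phase, always with the saddle point and the minima on both sides as optimised at B3LYP-D3(BJ)/def2-SVP, comes to 8.4 kcal/mol at B3LYP-D3(BJ)/def2-SVP, 13.0 kcal/mol at B3LYP-D3(BJ)/def2-TZVP, 12.8 kcal/mol at ωB97X-D/6-311+G(d,p), 11.3 kcal/mol at ωB97X-D/def2-SVP and 12.9 kcal/mol at ωB97M-V/def2-TZVP. Level by level, in electronic energy in the gas phase, the change from B3LYP-D3(BJ)/def2-SVP to B3LYP-D3(BJ)/def2-TZVP//B3LYP-D3(BJ)/def2-SVP raises the barrier, counted from the separated molecules, by 4.6 kcal/mol. Likewise, in electronic energy in the gas phase, the change from B3LYP-D3(BJ)/def2-SVP to ωB97X-D/def2-SVP//B3LYP-D3(BJ)/def2-SVP raises the barrier, counted from the separated molecules, by 2.9 kcal/mol. Finally, in electronic energy in the gas phase, the change from B3LYP-D3(BJ)/def2-SVP to ωB97X-D/6-311+G(d,p)//B3LYP-D3(BJ)/def2-SVP raises the barrier, counted from the separated molecules, by 4.4 kcal/mol.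

Where does the step lead? The step has a reaction energy of -23.2 kcal/mol in electronic energy between the separate, relaxed molecules of the two sides at ωB97M-V/def2-TZVP//B3LYP-D3(BJ)/def2-SVP in the gas phase. The blind forecast of -24.0 kcal/mol for the reaction energy in electronic energy between the separate, relaxed molecules of the two sides at ωB97M-V/def2-TZVP//B3LYP-D3(BJ)/def2-SVP in the gas phase lies 0.8 kcal/mol under the calculated value and counts as a hit. The path has a reaction energy of -14.5 kcal/mol in electronic energy between the minima at the two ends of the path at ωB97M-V/def2-TZVP//B3LYP-D3(BJ)/def2-SVP in the gas phase. The same path also has a reaction energy of -7.9 kcal/mol in electronic energy between the minima at the two ends of the path at B3LYP-D3(BJ)/def2-SVP in the gas phase.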